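How high is the barrier of the reaction below, and how long are the changing bonds at the saddle point?

Drawn, the reaction is `c1(Nc2ccc([N+]([O-])=O)cc2)nc(N2C[C@H]([CH2:7][C@H](C2)N)N)nc(N2C[C@H](N)C[C@H](N)C2)n1.[O:5][N:3]1C(=O)c2c(C1=O)cccc2>>N[C@@H]1[CH:7][C@H](N)CN(C1)c1nc(nc(n1)Nc1ccc(cc1)[N+](=O)[O-])N1C[C@@H](N)C[C@@H](N)C1.C1(c2ccccc2C(=O)[N:3]1[OH:5])=O`. In the substrate, a central ring of alternating carbon and nitrogen atoms carries a nitrophenylamino group and two saturated six-membered rings, each joined through its ring nitrogen. Each saturated ring bears two amino groups, and C7 is the methylene between the two amino-bearing carbons of one such ring. In the phthalimide oxyl, O5 is bonded to N3, and N3 stands between the two carbonyl groups of a five-membered ring fused to a benzene ring. Comparing the two sides, C7-H7 breaks and H7-O5 forms. In the product, C7 bears one hydrogen and an unpaired electron, and O5 carries the former H7.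

In kind, the step is a hydrogen atom transfer to the phthalimide N-oxyl radical.

The forecaster was shown the structures, the changing bonds, the method and the questions, but no number. The forecaster reasoned that C7 lay beta to the nitrogens, and that their lone pairs could not stabilise the developing radical by direct overlap. The radical would then have only the ordinary stabilisation of a secondary alkyl centre. The forecaster argued that the neighbouring amino groups would slightly disfavour a polar transition state. The forecaster judged that the carbon-hydrogen bond being broken would be stronger than the oxygen-hydrogen bond being formed. The step should therefore cost energy, and the barrier should exceed that cost by a margin. The forecaster pictured a late transition state, with H7 closer to O5 than a symmetric picture would give. C7-H7 should be stretched from its normal length, and H7-O5 should be longer than its final length.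

Gas-phase electronic energy is meant, counted from the complex of the two partners. OrbMol v2 (a neural network potential) yielded the structures and energies. The potential mimics ωB97M-V/def2-TZVPD. A small network trained on related steps at the potential's target DFT level corrected the electronic energies.

The step carries a barrier of 28.1 kcal/mol. The blind guess of 18.0 kcal/mol for the barrier came out 10.1 kcal/mol too low. One arrangement and conformer of the partners was followed, and a lower one may exist.

The acceptor's bond next to the reacting oxygen shows an N3-O5 length of 1.25 Å at the path's start, N3-O5 measuring 1.33 Å at the transition state and N3-O5 measuring 1.36 Å at the path's end.

The carbon side of the transfer has C7-H7 at 1.09 Å at the path's start and C7-H7 measuring 1.33 Å at the transition state. The forecast of 1.33 Å for C7-H7 proved right to the printed digit.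

On the oxygen side stand H7-O5 measuring 1.02 Å at the product end and H7-O5 measuring 1.19 Å at the transition state. The guess of 1.19 Å for H7-O5 proved right to the printed digit. The electronic energies hold no zero-point energy, while a hydrogen moves in this step. The drawing leaves out a hydrogen bond from the former H7 to a nitrogen (two bonds from C7), present at the end.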